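`Clc1ccccc1/[CH:1]=[CH:5]/[CH2:3][O:7][C:6](C(Cl)(Cl)Cl)=[NH:4]`

Today you need two labels in your head, N4-C1 for the bond to be made and O7-C3 for the bond to be broken, and here is the reaction that holds them: `Clc1ccccc1/[CH:1]=[CH:5]/[CH2:3][O:7][C:6](C(Cl)(Cl)Cl)=[NH:4]>>Clc1ccccc1[C@H:1]([NH:4][C:6](C(Cl)(Cl)Cl)=[O:7])[CH:5]=[CH2:3]`. The step drawn here, read from left to right, is a [3,3]-sigmatropic rearrangement of an allylic imidate to an amide (the Overman type).

What is the molecule on the left? It is an imidate. C6 carries a trichloromethyl group, a double bond to N4 and a single bond to O7, and N4 bears one hydrogen. O7 is bonded to C3, a methylene carbon, and C3 is bonded to C5. C5 is joined by a double bond to C1, which bears one hydrogen and a benzene ring. You will find a chlorine on that ring, at the carbon next to the one attached to C1.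

And the molecule on the right? It is an amide, in which C6 is the carbonyl carbon, O7 is its oxygen and N4 is its nitrogen.

Which bonds separate the two sides? N4-C1 is new, and it links the amide nitrogen to the carbon that bears the chlorinated ring. O7-C3 is gone, and C3 is the methylene end of a terminal vinyl group. C6-O7 rises to a double bond, while N4-C6 drops to a single bond. In the carbon chain, C3-C5 rises to a double bond and C5-C1 drops to a single bond.

What does C1 carry on the product side? You can count four different partners: N4, C5, the ring and one hydrogen, and the drawing gives this stereocentre one definite configuration.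

Each reaction energy is taken between the reactant and the product, each at its lowest located minimum; both levels are run on one set of geometries, from B3LYP-D3(BJ)/def2-SVP; all energies are electronic energies in the gas phase. The reaction energy of this step is -16.0 kcal/mol at B3LYP-D3(BJ)/def2-SVP, -14.8 kcal/mol at B3LYP-D3(BJ)/def2-TZVP; that is a shift of +1.2 kcal/mol. In this class, with 279 steps counted, the same change of level shifts the reaction energy by +1.6 kcal/mol in the median, by +0.6 kcal/mol to +2.5 kcal/mol in eight of ten; this step is among those counted and lies inside that span. With a further step of this class in hand, add 1.6 kcal/mol to its reaction energy at B3LYP-D3(BJ)/def2-SVP to estimate the one at B3LYP-D3(BJ)/def2-TZVP, allowing 1.0 kcal/mol, as far as that span reaches from the median; that margin is on the change of level alone. For this step the rule yields -16.0 kcal/mol plus 1.6 kcal/mol, that is -14.4 kcal/mol; the calculation at B3LYP-D3(BJ)/def2-TZVP has -14.8 kcal/mol; the difference, 0.4 kcal/mol, is inside the margin.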